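Start with the groups on and next to the reacting atoms, read off `COc1ccc([C:6]([CH:1]=[CH2:9])=[CH2:2])cc1.N#C[C:4]#[C:3]C#N>>COc1ccc([C:6]2=[CH:1][CH2:9][C:4](C#N)=[C:3](C#N)[CH2:2]2)cc1`. The left-hand molecule is a butadiene whose inner carbon C6 carries a benzene ring, and that ring has a methoxy group para to C6. C1, the other inner carbon, bears one hydrogen. The two ends of the diene, C2 and C9, are bare methylene ends with nothing on them beyond hydrogen. The second molecule is dicyanoacetylene: C3 and C4 are its two alkyne carbons, joined by a triple bond, and each carries one cyano group and no hydrogen. As drawn, from left to right, this step is a Diels-Alder reaction with an alkyne as the dienophile.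

The labels give the pairing of the ends. Two bonds form, C9-C4 and C2-C3. C9-C1 drops to a single bond, and C6-C2 drops to a single bond as well. C1-C6, the single bond between the inner carbons of the diene, rises to a double bond. C4-C3, a triple bond on the left, is a double bond on the right. The product has a new six-membered carbon ring. In it C9 and C2 are methylene carbons, each standing between the two ring double bonds; C3 and C4 are neighbours with one cyano group each, C6 bears the methoxyphenyl ring, and C1 bears one hydrogen.

Geometries from B3LYP-D3(BJ)/def2-SVP; on them electronic energies in the gas phase, barriers from the separated molecules. This step's barrier reads 8.0 kcal/mol at B3LYP-D3(BJ)/def2-SVP and 9.5 kcal/mol at B3LYP-D3(BJ)/def2-TZVP, a move by +1.5 kcal/mol. Computed alike, 377 steps of its class show a median move of +2.9 kcal/mol; eight of ten are found in the span from +2.1 kcal/mol to +4.0 kcal/mol: this step lies under the lower end of that span. For a next step computed alike, put the B3LYP-D3(BJ)/def2-TZVP barrier at the B3LYP-D3(BJ)/def2-SVP barrier plus the class's median, allowance 1.1 kcal/mol: eight of ten or more of the steps counted came within the allowance. Before anything is added, this step's two barriers stand 1.5 kcal/mol apart; after the median is added the sum, 10.9 kcal/mol, stands 1.4 kcal/mol away, outside the allowance. The 377 steps counted do not include this step.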